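Which bonds change in the step `C[Si:6](C)(C)[N:2](c1cc(F)cc(F)c1)[CH:7]=[O:1]>>C[Si:6](C)(C)[O:1]/[CH:7]=[N:2]/c1cc(F)cc(F)c1`, what stands at the reacting atoms, and what barrier does the step have?

The bond to be made is Si6-O1, and the bond to be broken is Si6-N2. The step drawn here, read from left to right, is a 1,3-shift of a silyl group from nitrogen to oxygen. Two other bonds belong to the step: N2-C7 rises to a double bond, and C7-O1 drops to a single bond.

The reactant is a formamide. Its nitrogen, N2, bears three groups and carries no hydrogen: the trimethylsilyl group through Si6, the formyl group through C7, and an aryl ring. That ring has six carbons and two fluorine atoms, each meta to the ring carbon bonded to N2. The formyl carbon C7 carries one hydrogen and is double-bonded to O1, and O1 has no other partner in the reactant. Si6 bears three methyl groups.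

The three methyl groups stay on Si6 through the step, the aryl ring stays on N2, and the hydrogen stays on C7. The new bonds of the product are Si6-O1 and the double bond N2-C7. O1 now bears the silicon and C7, while N2 now bears the aryl ring and its double bond to C7. O1 and the aryl ring are drawn trans across that double bond.

Barriers from the reactant at its lowest located minimum, in electronic energy, in the gas phase, on geometries optimised at B3LYP-D3(BJ)/def2-SVP. Between M06-2X/def2-TZVP and ωB97M-V/def2-TZVP this step's barrier moves by -1.2 kcal/mol: from 19.4 kcal/mol to 18.2 kcal/mol. Of its class 77 steps are computed alike: for them that move has a median of -1.3 kcal/mol, and eight of ten lie between -1.7 kcal/mol and -0.8 kcal/mol: this step lies inside that span. Add the class's median to a barrier at M06-2X/def2-TZVP: in eight of ten or more of these steps the sum lay within 0.5 kcal/mol of the barrier at ωB97M-V/def2-TZVP; on a next step of the class allow for as much. For this step the sum is 18.1 kcal/mol and the barrier at ωB97M-V/def2-TZVP 18.2 kcal/mol: 0.1 kcal/mol apart, within the allowance.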